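Groups on the reacting atoms come straight off the drawing: `CC(=O)[N-:2][N+:1](C)=[CH2:9].C[Se][CH:4]=[CH2:3]>>C[Se][C@H:4]1[CH2:9][N:1](C)[N:2](C(C)=O)[CH2:3]1`. As drawn, from left to right, this step is a 1,3-dipolar cycloaddition of an azomethine imine to an alkene. In the first molecule, N2 carries the negative charge and an acetyl group. Next to it stands N1, with the positive charge and a methyl group, and N1 is double-bonded to C9, a methylene end that bears only hydrogens. That makes a three-atom unit with N1 in the middle and with N2 and C9 at its ends. The second molecule is the alkene: C4 carries the methylseleno group and one hydrogen, and it is double-bonded to C3, a methylene end. Each end of the three-atom unit meets one alkene carbon: C9-C4 forms, and N2-C3 forms. C9-N1 drops to a single bond, and C4-C3 drops to a single bond. New in the product is an uncharged five-membered ring, with a stereocentre at C4, which now bears selenium, C9, C3 and its hydrogen. One level throughout, B3LYP-D3(BJ)/def2-SVP, gas phase, geometries and harmonic frequencies included; in this class two molecules meet at the saddle point; each barrier is taken from the separated molecules. At absolute zero the vibrations still hold energy, the zero-point energy; its change up to the saddle point corrects the electronic barrier. This step has an electronic barrier of 6.0 kcal/mol; with zero-point energy it stands at 7.2 kcal/mol: a correction of +1.2 kcal/mol. Counted over 101 of the class's steps, the correction has a median of +1.5 kcal/mol; the middle four fifths reach from +1.2 kcal/mol to +1.7 kcal/mol; the step told here lies at the lower end of that range. An estimate for a further step of the class: its electronic barrier and 1.5 kcal/mol on top, give or take 0.3 kcal/mol; at least four counted steps in five bear that out. The rule's answer for this step is 7.5 kcal/mol, the calculated barrier 7.2 kcal/mol; they part by 0.3 kcal/mol: inside the margin.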